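Could you take me through `C[C@@H:8]1[CH:6]=[C:4](c2ccc(Cl)cc2)[CH2:9][S:7]1(=O)=O>>C/[CH:8]=[CH:6]/[C:4](c1ccc(Cl)cc1)=[CH2:9].O=[S:7]=O` and tell me what its barrier comes to?

Two bonds have to break, C8-S7 and C9-S7, and each of them joins a carbon of the ring to the sulfur. As drawn, from left to right, this step is a cheletropic loss of sulfur dioxide from a 3-sulfolene to a diene.

Let us start by reading the reactant carefully. Its five-membered ring is made up of S7, C8, C6, C4 and C9. S7 bears two oxygens, each drawn with a double bond, and it stands between C8 and C9. C8 carries a methyl group and one hydrogen, and the drawing gives this carbon a defined configuration. C9 is a methylene carbon. The ring's one carbon-carbon double bond joins C6, which bears one hydrogen, to C4, which carries a para-chlorophenyl group.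

Now for what is new on the right-hand side. The ring is open, and S7 has left with its two oxygens as sulfur dioxide, `O=S=O`. What remains of the ring is the open-chain diene `[CH2:9]=[C:4](/[CH:6]=[CH:8]/C)c1ccc(Cl)cc1`. C8-C6 rises to a double bond, C4-C9 rises to a double bond, and C6-C4 drops to a single bond. C9 is now a terminal methylene end, and the new double bond at C8 is drawn with trans geometry.

Geometries from B3LYP-D3(BJ)/def2-SVP; on them electronic energies in the gas phase, barriers from the reactant at its lowest located minimum. At B3LYP/def2-SVP this step's barrier is 19.2 kcal/mol, at B3LYP-D3(BJ)/def2-SVP 19.3 kcal/mol: a move by +0.1 kcal/mol. Its class, 488 steps computed alike, has a median of 0.0 kcal/mol for that change, with eight of ten from -1.0 kcal/mol to +1.1 kcal/mol: this step lies inside that span. The class's median move is small, 0.0 kcal/mol, so it is the allowance that counts; the barrier at B3LYP-D3(BJ)/def2-SVP of a next step computed alike is estimated by its barrier at B3LYP/def2-SVP with the class's median added, give or take 1.1 kcal/mol: of the steps counted, eight of ten or more bear that out. If nothing is added, this step's barrier at B3LYP/def2-SVP is 0.1 kcal/mol off the one at B3LYP-D3(BJ)/def2-SVP; the class's median added gives a sum of 19.2 kcal/mol, 0.1 kcal/mol away: within the allowance. This step is itself among the 488 steps counted. B3LYP-D3(BJ)/def2-SVP puts this step's barrier too low: on the same geometries ωB97M-V/def2-TZVP gives 32.4 kcal/mol.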